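Which bonds change in the step `N(C(=O)c1c(cccc1F)F)C(=O)N(c1nnc(Oc2c(cc(Cl)cc2Cl)Cl)c[c:9]1)C[CH:8]=[CH2:2]>>c1(cccc(c1C(NC(N1c2nnc(c[c:9]2[CH2:2][CH:8]C1)Oc1c(Cl)cc(cc1Cl)Cl)=O)=O)F)F`, and how high is its barrier?

C2-C9 forms, and C2-C8 turns into a single bond; no bond breaks as drawn. The drawing shows an attack of an aryl radical on an allyl group that closes a six-membered ring. C9 is the radical carbon of the ring with two adjacent nitrogens. Its neighbours in that ring are a carbon with one hydrogen and the carbon that bears the urea nitrogen. That nitrogen carries the allyl group through a methylene, so C8 and C2 are the alkene carbons, and C2 is the terminal one. C2 bears only hydrogens besides its bond to C8. The ring also bears the trichlorophenoxy group, and the urea chain ends in the difluorobenzoyl group. In the product, C8 is the radical carbon with one hydrogen, and C2 is a methylene bonded to C9.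

How far apart are C2 and C9 in the transition state, and how much has the alkene bond changed there? The optimised structures show C2-C9 of length 2.31 Å at the saddle and C2-C9 at 1.50 Å at the product end. For the other bond, the calculation returns C2-C8 at 1.32 Å at the reactant end of the path, C2-C8 at 1.34 Å in the transition state and C2-C8 at 1.49 Å at the path's end.

How high is the barrier, and where does the product lie? For the energies, gas-phase electronic energy is meant, measured from the minimum at the start of the path. A neural network potential named OrbMol v2 provided both energies and geometries. This step has a barrier of 5.3 kcal/mol. The product side comes with a reaction energy of -39.2 kcal/mol, between the path's two minima. The path began from one initial conformer. The potential approximates ωB97M-V with def2-TZVPD.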